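The reaction is drawn as `CC(=O)O[C:5](/[CH:4]=[CH:6]/CCC[CH:3]=[CH2:8])=[CH2:9]>>CC(=O)O[C:5]1=[CH:4][C@H:6]2CCC[C@H:3]2[CH2:8][CH2:9]1`.

The step drawn here, read from left to right, is an intramolecular Diels-Alder reaction.

Two bonds have to be made, C6-C3 and C9-C8, and no atom pair loses its bond outright. The reactant is a single open chain. Its four-carbon unit runs C9, C5, C4, C6, with double bonds at C5-C9 and C6-C4, the latter drawn trans. C9 is a terminal methylene carbon. C5 carries an acetoxy group through oxygen. C6 carries a hydrogen and a tether of three methylene groups that ends at C3. C3 bears one hydrogen and is double-bonded to C8, a terminal methylene carbon. In the product, C3-C8, C5-C9 and C6-C4 each drop to a single bond, and C4-C5 rises to a double bond. The product is bicyclic. A six-membered ring closes through C5, C4, C6, C3, C8 and C9, and the tether with C6 and C3 makes up a five-membered ring, the two rings sharing C6-C3. The acetoxy group of the product stands on the ring double bond, at C5. C6 and C3 are stereocentres, each with one hydrogen, and C8 and C9 are ring methylene groups.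

Only the level of the energy changes: the geometries are those of B3LYP-D3(BJ)/def2-SVP; electronic energies in the gas phase are used throughout; by reaction energy is meant the difference between the reactant and the product, each at its lowest located minimum. The reaction energy of this step is -37.7 kcal/mol at M06-2X/def2-TZVP, -41.2 kcal/mol at ωB97M-V/def2-TZVP; that is a shift of -3.5 kcal/mol. Among the 360 steps counted for this class, the same change of level shifts the reaction energy by -3.2 kcal/mol in the median, by -4.0 kcal/mol to -2.5 kcal/mol in eight of ten; this step is among those counted and lies inside that span. Given a further step of the class, its reaction energy at M06-2X/def2-TZVP less 3.2 kcal/mol stands for the one at ωB97M-V/def2-TZVP, give or take 0.8 kcal/mol (how far the span above reaches from its median); it is the shift's spread that the margin measures: how near either level comes to the true value is another matter. Worked on this step, -37.7 kcal/mol less 3.2 kcal/mol makes -40.9 kcal/mol; the value computed at ωB97M-V/def2-TZVP is -41.2 kcal/mol, a gap of 0.3 kcal/mol, inside the margin.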